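Looking at `CO[c:6]1[cH:5][cH:3]o[cH:9]1.O=C[CH:8]=[CH2:2]>>CO[C:6]1=[CH:5][C@@H:3]2O[C@H:9]1[CH2:2][C@@H:8]2C=O` on the board, the forecaster reasoned that the five-membered oxygen ring would serve as the four-carbon unit and the aldehyde-bearing alkene as the two-carbon unit. Let us fix names before we go on: partner A is `CO[c:6]1[cH:5][cH:3]o[cH:9]1`, which bears C3, C5, C6 and C9, and partner B is `[CH2:2]=[CH:8]C=O`, which bears C2 and C8. As drawn, the methoxy group stands on C6, and C6 is bonded to C9 and to C5. The aldehyde group stands on C8, and C2 is the methylene end of the alkene. Two bonds form, C3-C8 and C9-C2, and the ring oxygen ends up as the bridge of the bicyclic product.

Now the reasoning behind the guesses. The forecaster argued that the methoxy group would push electron density into its ring, and it reasoned that the carbon next to it, C9, should become the more reactive end. The forecaster judged that the methylene end C2 would be the more electrophilic carbon of the alkene. With one pair of atoms better paired than the other, it expected C9-C2 to be the shorter of the two contacts at the saddle point and C3-C8 to be the longer one. For the climb, the forecaster thought that the oxygen ring would pay for giving up its cyclic stabilisation, while it expected the methoxy group and the aldehyde to bring the cost back down. For the look of the saddle point, the forecaster assumed that the release of energy would be moderate, so it expected a transition state that is neither early nor late.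

We turn to the optimised saddle point, where the reacting atoms make a ring of six atoms in the endo arrangement, with the aldehyde carbonyl group s-cis to the reacting double bond beside it, and we start with geometry. On the side of the methoxy group we find a C9-C2 distance of 1.93 Å at the transition state. On that contact, the forecast of 2.05 Å for C9-C2 was 0.12 Å too long, which counts as a hit. On the other side of the ring the structure has a C3-C8 distance of 2.81 Å. The forecast of 2.62 Å for C3-C8 was 0.19 Å too short. For scale, the path ends with a C9-C2 distance of 1.56 Å at the product end of the path and a C3-C8 distance of 1.60 Å.

What moves at the saddle point? The vibrational analysis shows a single imaginary frequency of 398i cm-1, and within that mode C9-C2 makes up 94% of the stretching of the two forming bonds in the imaginary mode.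

Next we ask about electrons, and for this we need a convention: charges are IAO charges and bond orders are Wiberg bond orders in the IAO basis, at B3LYP-D3(BJ)/def2-SVP. Between the two molecules, partner A has given up 0.30 e of charge at the transition state, and partner B has taken up 0.30 e of charge at the transition state. At the aldehyde-bearing carbon we go from a charge of -0.20 e on C8 at the reactant end of the path to a charge of -0.27 e on C8 at the transition state.

Now the energy, and again a convention comes before the number: energies are given in electronic energy at ωB97M-V/def2-TZVP//B3LYP-D3(BJ)/def2-SVP in the gas phase, unless something else is named, and a barrier is counted from the separated molecules. It helps to split the climb at the geometry's own level into what each molecule pays and what they get back: the 12.5 kcal/mol of electronic energy to distort partner A, the 12.8 kcal/mol of electronic energy to distort partner B and the electronic interaction energy of -22.0 kcal/mol between them add up to the barrier of 3.3 kcal/mol in electronic energy above the separated molecules at B3LYP-D3(BJ)/def2-SVP in the gas phase. As for who pays, the electronic distortion energy of partner A at B3LYP-D3(BJ)/def2-SVP in the gas phase, 12.5 kcal/mol, and that of partner B, 12.8 kcal/mol, are about the same. Across the whole reaction we have a reaction energy in electronic energy between the separate, relaxed molecules of the two sides at ωB97M-V/def2-TZVP//B3LYP-D3(BJ)/def2-SVP in the gas phase that comes to -18.7 kcal/mol. With the single-point energies on those geometries, we arrive at a barrier of 9.7 kcal/mol in electronic energy above the separated molecules at ωB97M-V/def2-TZVP//B3LYP-D3(BJ)/def2-SVP in the gas phase. Set against this number, the blind forecast of 15.5 kcal/mol for the barrier in electronic energy above the separated molecules at ωB97M-V/def2-TZVP//B3LYP-D3(BJ)/def2-SVP in the gas phase was 5.8 kcal/mol too high.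

That leaves the question of where along the path the saddle point sits, and we read it from the forming bonds. In terms of bond order, C9-C2 has made 53% of its change in bond order at the transition state, and C3-C8 has made 14% of its change in bond order. Over both of them, the two forming bonds have made 33% of their change in bond order on average. Regarding the position, the blind forecast that the transition state would be central does not hold: the transition state is early.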